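Question: in the step `C[C:6]#[N+:3][S-:2].CCS(=O)(=O)[C:8]#[N:5]>>CCS(=O)(=O)[c:8]1[s:2][n:3][c:6](C)[n:5]1`, what stands on each side, and which bonds between the labelled atoms are new and which are gone?

As drawn, from left to right, this step is a 1,3-dipolar cycloaddition of a nitrile sulfide to a nitrile.

A methyl group sits on C6 of the nitrile sulfide `C[C:6]#[N+:3][S-:2]`, and an ethylsulfonyl group sits on C8 of the nitrile `CCS(=O)(=O)[C:8]#[N:5]`. C6 is triple-bonded to N3, which bears the formal positive charge and carries S2, the terminal atom with the formal negative charge. In the other molecule, C8 stands between the sulfur of the ethylsulfonyl group and N5, and N5 is a terminal atom, triple-bonded to C8. The right side is one molecule, `CCS(=O)(=O)[c:8]1[n:5][c:6](C)[n:3][s:2]1`, with a five-membered ring of one sulfur, two nitrogens and two carbons. The new bonds are C6-N5, from the carbon of the nitrile sulfide to the nitrile nitrogen, and S2-C8, from the terminal sulfur to the nitrile carbon. Both triple bonds are gone: C6-N3 and N5-C8 are drawn as ring bonds in the product. In that ring, C6 carries the methyl group and C8 carries the ethylsulfonyl group. The formal charges on N3 and S2 are absent from the product.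

The energies are electronic, in the gas phase; one set of geometries, optimised at B3LYP-D3(BJ)/def2-SVP, serves both levels; a reaction energy is the difference between the separate, relaxed molecules of the two sides. At B3LYP-D3(BJ)/def2-SVP this step's reaction energy is -61.6 kcal/mol; at B3LYP-D3(BJ)/def2-TZVP it is -58.5 kcal/mol: the reaction energy shifts by +3.1 kcal/mol. Over 61 counted steps of this class, the shift has its median at +3.3 kcal/mol; +2.6 kcal/mol to +4.0 kcal/mol holds eight of ten; among those counted, this step lies inside that span. Given a further step of the class, the class's rule gives its reaction energy at B3LYP-D3(BJ)/def2-TZVP as the one at B3LYP-D3(BJ)/def2-SVP plus 3.3 kcal/mol, allowing 0.7 kcal/mol (how far the span above reaches from its median); such a margin covers the move from one level to the other and says nothing of the error left at the second. Applied to this step, the rule turns -61.6 kcal/mol into -58.3 kcal/mol (plus 3.3 kcal/mol); the value computed at B3LYP-D3(BJ)/def2-TZVP is -58.5 kcal/mol, 0.2 kcal/mol away, inside the margin.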